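Student: How high is the barrier for `N#C[C:6]1=[C:2](C#N)[C@:7]2(c3cccc(F)c3)[CH:1]=[CH:11][C@H:8]1[CH2:10][CH2:3]2>>N#C[c:6]1[c:2](C#N)[c:7](-c2cccc(F)c2)[cH:1][cH:11][cH:8]1.[CH2:10]=[CH2:3]`, and what does its transition state look like?

Tutor: Seeing only the structures, the forecaster thought of a benzene ring in the making. Let us read the drawing slowly, and you will see what that thought rests on. The ring that holds the two cyano groups has six members as drawn, and it already contains two double bonds. Its atoms are C6, C2, C7, C1, C11 and C8. C2 and C6 each carry a cyano group, and C2-C6 is the double bond between them, while C1-C11 is the other ring double bond. C7 and C8 are the bridgeheads. C7 is joined to C2, C1, C3 and the fluorophenyl ring, and C8 is joined to C6, C11, C10 and a hydrogen. C10 and C3 form the two-carbon bridge between them. The bonds that break are C7-C3 and C8-C10, so the bridge leaves as ethylene and the ring remains as an arene. The step drawn here, read from left to right, is a retro-Diels-Alder loss of an alkene from a bicyclooctadiene to an arene.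

Now follow the forecast from those structures. The forecaster reasoned that the gain of the benzene ring should ease the climb. It also thought that the stretching of two strong carbon-carbon single bonds should work against that ease. The forecaster judged the barrier from the balance of the two. The forecaster reasoned that partial cleavage of C7-C3 should put radical or cationic character at C7, where the aryl group and the dicyano double bond could stabilize it. The forecaster mistakenly expected no such help at C8, which in fact adjoins the same dicyano double bond and lacks only the aryl group, so it reasoned that C7-C3 should be clearly the longer of the two bonds at the transition state. It guessed a distance for each of them. The forecaster reasoned that a step gaining a benzene ring yet still stretching two strong bonds should reach its transition state midway along the path.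

Now we can turn to the calculation, and we take your questions in the order you asked them. Barriers are counted from the minimum at the reactant end of the path; unless something else is named they are given in electronic energy, in the gas phase, at ωB97M-V/def2-TZVP//B3LYP-D3(BJ)/def2-SVP. The saddle point carries a single imaginary frequency of 560i cm-1, and the path runs in one stage. The climb to that saddle point comes to a barrier of 35.1 kcal/mol in electronic energy above the minimum at the reactant end of the path at ωB97M-V/def2-TZVP//B3LYP-D3(BJ)/def2-SVP in the gas phase. The blind forecast of 34.0 kcal/mol for the barrier in electronic energy above the minimum at the reactant end of the path at ωB97M-V/def2-TZVP//B3LYP-D3(BJ)/def2-SVP in the gas phase was 1.1 kcal/mol too low, which counts as a hit.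

Next come the two bonds that break, one bridgehead at a time. The path opens with C7-C3 measuring 1.58 Å at the reactant end of the path and goes on to C7-C3 measuring 2.19 Å at the transition state. The forecast of 2.28 Å for C7-C3 was 0.09 Å too long, which counts as a hit. On the side of C8 one finds C8-C10 measuring 1.57 Å at the reactant end of the path, then C8-C10 measuring 2.02 Å at the transition state. The forecast of 2.12 Å for C8-C10 was 0.10 Å too long, which counts as a hit. Side by side, C8-C10 at the transition state, 2.02 Å, is shorter than C7-C3, 2.19 Å. In the motion across the saddle point, C7-C3 makes up 34% of the stretching of the two breaking bonds in the imaginary mode, and C8-C10 makes up 66% of the stretching of the two breaking bonds in the imaginary mode.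

Distances are one view of the structure, and the bonding is another. Here by bond order is meant the Wiberg bond order in the IAO basis, by charge the IAO charge, at B3LYP-D3(BJ)/def2-SVP. The two breaking bonds stand at a C7-C3 bond order of 0.42 at the transition state and a C8-C10 bond order of 0.51. The departing bridge shows a C10-C3 bond order of 1.41. The two ring bonds drawn as double show a C2-C6 bond order of 1.48 and a C11-C1 bond order of 1.68. At C7 the ring bonds show a C7-C2 bond order of 1.15 and a C7-C1 bond order of 1.19. At C8 they show a C6-C8 bond order of 1.15 and a C8-C11 bond order of 1.18.

So how far have the two breaking bonds come? C7-C3 has made 55% of its change in bond order, and C8-C10 has made 47% of its change in bond order. The two breaking bonds have made 51% of their change in bond order on average, with a synchronicity of 0.92 at the transition state. The blind forecast that the transition state would be central holds: this is a central transition state.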